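Student: In `C=[C:9]([CH:3]=[C:7](N)N)[CH:4](C)C>>C=[C:9]=[CH:3][C:7](N)(N)[CH:4](C)C`, which bonds change, and what barrier belongs to this step?

Tutor: Let us start with the two bonds at the heart of it: C4-C7 has to be made and C4-C9 has to be broken. What is called its class here: steps of two public data sets, computed anew, whose bonds form, break and change in order between the same elements and in the same pattern as this one's.

Take the reactant slowly. It is a neutral open-chain diene, and C9 is its branching point, with three neighbours. A methylene group is doubly bonded to C9, the isopropyl group is attached to it through its central carbon C4, and C3 is joined to it by a single bond. C3 carries one hydrogen and is doubly bonded to C7. C7 closes that arm of the chain and bears two amino groups. C4 carries one hydrogen and two methyl groups, and these stay on it through the step.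

Now compare the two drawings. C4 is bonded to C9 on the left and to C7 on the right, with C3 between those two atoms. The step is a shift of the whole isopropyl group across C3, from one end of the unit C9, C3, C7 to the other. Every hydrogen stays on its carbon, and both amino groups stay on C7. The bonds inside that unit change as well: C9-C3 rises to a double bond, and C7-C3 drops to a single bond. At the saddle point the reacting atoms C4, C7, C3 and C9 form a ring of four atoms.

The product is an allene: C9 now has double bonds to both its neighbours, the methylene carbon and C3, and C7 now bears C3, C4 and the two amino groups through four single bonds.

Electronic energies in the gas phase, barriers from the minimum at the reactant end of the path; both levels on geometries from B3LYP-D3(BJ)/def2-SVP. -2.0 kcal/mol: by so much this step's barrier moves from B3LYP/def2-SVP, 92.6 kcal/mol, to B3LYP-D3(BJ)/def2-SVP, 90.6 kcal/mol. In its class, 808 steps computed alike, the same change comes to -0.4 kcal/mol in the median and to between -1.4 kcal/mol and +0.4 kcal/mol in eight of ten: this step lies under the lower end of that span. Between B3LYP/def2-SVP and B3LYP-D3(BJ)/def2-SVP the class's median move is small, -0.4 kcal/mol: on a next step of this class computed alike it is the allowance that counts: 1.0 kcal/mol around the barrier at B3LYP/def2-SVP with the median added, as in eight of ten or more of these steps. For this step the sum is 92.2 kcal/mol and the barrier at B3LYP-D3(BJ)/def2-SVP 90.6 kcal/mol: 1.6 kcal/mol apart, outside the allowance; with nothing added the two barriers lie 2.0 kcal/mol apart; this step is one of the 808 steps counted.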